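The forecaster thought first of a dipole adding across an alkene, with two new bonds closing a ring in one event. As drawn, partner A is `C[C:9]#[N+:6][O-:2]`, which bears O2, N6 and C9, and partner B is `O=C/[CH:4]=[CH:7]/C(F)(F)F`, which bears C4 and C7. C9 carries a methyl group and is joined to N6, which in turn is joined to O2. In the alkene, C4 carries the aldehyde group and C7 carries the trifluoromethyl group. The product `C[C:9]1=[N:6][O:2][C@H:7](C(F)(F)F)[C@H:4]1C=O` is a ring of five atoms in which C9-C4 forms and O2-C7 forms.

The forecaster reasoned that the aldehyde group would pull down the frontier orbitals of the alkene, and it reasoned that the trifluoromethyl group would add to this effect. It therefore expected an easy addition. The forecaster thought that the trifluoromethyl group next to the new carbon-oxygen bond would push the barrier up somewhat. On the lengths, the forecaster argued that the carbon end of the dipole should be the softer terminus and, mistakenly, that C4 should be the position poorer in electrons (the aldehyde group makes the far carbon, C7, the more electrophilic one). The carbon-carbon contact was therefore expected to be the tighter of the two, and the carbon-oxygen contact was expected to remain the longer one. The forecaster reasoned that an easy and energy-releasing ring closure should place the transition state early, with both new bonds expected to be long against their final values.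

The geometry comes before any energy. At the saddle point the reacting atoms form a ring of five atoms, with the alkene partner in its s-trans shape. The optimised structure has a C9-C4 distance of 2.21 Å at the transition state. The forecast of 2.20 Å for C9-C4 was 0.01 Å too short, which counts as a hit. At the other end of the dipole, the same structure shows an O2-C7 distance of 2.14 Å. The forecast of 2.50 Å for O2-C7 was 0.36 Å too long. For reference, the closed ring has a C9-C4 distance of 1.52 Å at the product end of the path and an O2-C7 distance of 1.43 Å.

How far have the bonds come at this point? A convention is needed here: the charges are IAO charges and the bond orders are of Wiberg's kind, in the IAO basis, at B3LYP-D3(BJ)/def2-SVP. By that count, C9-C4 stands at 29% of its change in bond order at the transition state, and O2-C7 stands at 30% of its change in bond order. The bonds of the old framework can be read in the same way: the calculation finds a bond order of 1.51 for C4-C7 and a bond order of 2.13 for C9-N6. On the position of the saddle point along the path, the blind forecast that the transition state would be early holds: this is an early transition state.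

The height of the barrier is the remaining question. Throughout, energies are given in electronic energy at ωB97M-V/def2-TZVP//B3LYP-D3(BJ)/def2-SVP in the gas phase, unless something else is named, and a barrier is counted from the complex of the two partners. The two ends of the path are separated by a -40.8 kcal/mol reaction energy in electronic energy between the minima at the two ends of the path at ωB97M-V/def2-TZVP//B3LYP-D3(BJ)/def2-SVP in the gas phase. The climb to the saddle point comes out as a 13.4 kcal/mol barrier in electronic energy above the complex of the two partners at ωB97M-V/def2-TZVP//B3LYP-D3(BJ)/def2-SVP in the gas phase. The blind forecast of 12.5 kcal/mol for the barrier in electronic energy above the complex of the two partners at ωB97M-V/def2-TZVP//B3LYP-D3(BJ)/def2-SVP in the gas phase was 0.9 kcal/mol too low, which counts as a hit.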